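At the reactant end of the path two molecules lie side by side with every bond still as drawn. One is `[BH3-:5][NH3+:4]`, in which a boron atom with a formal negative charge is joined to a nitrogen atom with a formal positive charge; each of the two carries three hydrogen atoms. The other is `C1COC([CH:1]=[O:9])O1`, an aldehyde whose carbonyl carbon C1 is attached to a five-membered ring that holds two oxygen atoms. The products are `[BH2:5][NH2:4]` and the alcohol `C1COC([CH2:1][OH:9])O1`, and a comparison of the two sides tells which bonds are involved. Hydrogen H5 leaves boron and ends on carbon: B5-H5 breaks and H5-C1 forms. Hydrogen H4 leaves nitrogen and ends on oxygen: H4-N4 breaks and H4-O9 forms. The bond C1-O9 drops to a single bond. The dioxolane ring takes no part in any of this.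

Three things are open. Do the four bonds to hydrogen change in a single sweep or in separate phases? Where on the path does the energy reach its top, and how high is that top? Answering them calls for conventions: by bond order is meant the Wiberg bond order in the IAO basis, by charge the IAO charge, and energies are given in electronic energy at B3LYP-D3(BJ)/def2-SVP in the gas phase, unless something else is named, and a barrier is counted from the complex of the two partners.

On the shape of the path, the calculation finds that along the path the bonds change in one stage.

The place to look now is the pair of gaps that the two hydrogen atoms have to cross, from H5 to C1 and from H4 to O9, beside the two bonds that still hold these atoms. At a point on the way up, 24% into the stretch of the path in which the bonds change, the electronic energy at B3LYP-D3(BJ)/def2-SVP in the gas phase stands at 4.9 kcal/mol above the complex of the two partners; H4-O9 is 1.70 Å long (bond order 0.10), H5-C1 is 1.85 Å long (0.11), H4-N4 is 1.04 Å long (0.80), B5-H5 is 1.24 Å long (0.83).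

The next thing to watch is each travelling hydrogen between its old partner and its new one, and where the energy passes through its maximum. According to the computed path, the transition state lies at 52% of the stretch of the path in which the bonds change. At that place, 52% into the stretch of the path in which the bonds change, the electronic energy at B3LYP-D3(BJ)/def2-SVP in the gas phase stands at 7.9 kcal/mol above the complex of the two partners; H4-O9 is 1.40 Å long (bond order 0.27), H5-C1 is 1.39 Å long (0.41), H4-N4 is 1.13 Å long (0.62), B5-H5 is 1.37 Å long (0.52). For the hydrogen that moves from boron to carbon, at the transition state, B5-H5 and H5-C1 are about equally far along. As to the character of the saddle point, judged by how far the bond changes have come, the transition state is early.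

What remains is the height of the top. The path itself yields a barrier in electronic energy above the complex of the two partners at B3LYP-D3(BJ)/def2-SVP in the gas phase that comes to 7.9 kcal/mol. A single-point energy on the same geometries returns a barrier in electronic energy above the complex of the two partners at ωB97M-V/def2-TZVP//B3LYP-D3(BJ)/def2-SVP in the gas phase that comes to 11.3 kcal/mol.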